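`C[C@H:6]([CH2:5]C#N)[O:9][CH:2]=[O:8]`

H5-O8 has to be made, and H5-C5 and C6-O9 have to be broken, in `C[C@H:6]([CH2:5]C#N)[O:9][CH:2]=[O:8]>>C/[CH:6]=[CH:5]\C#N.[O:9]=[CH:2][OH:8]`.

As drawn, from left to right, this step is an ester pyrolysis (syn elimination of an acid from a carboxylic or carbonic ester).

What are the molecules on the two sides? The reactant `C[C@H:6]([CH2:5]C#N)[O:9][CH:2]=[O:8]` is a formate ester: O9 joins C6 to the formyl carbon C2, which also bears the carbonyl oxygen O8. The products are the unsaturated nitrile `C/C=C\C#N` and formic acid, `O=CO`.

Where do the atoms of the broken bonds end up? H5 passes from C5 to O8, and O9 leaves C6. C5-C6 rises to a double bond, O9-C2 rises to a double bond, and C2-O8 drops to a single bond.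

What sits at the reacting atoms? C6 carries a methyl group and one hydrogen, and it is a stereocentre in the reactant. C5 carries the cyano group and one hydrogen besides H5. C2 carries one hydrogen. In the product nitrile, the methyl and cyano groups stand cis across C5-C6.

The geometries come from B3LYP-D3(BJ)/def2-SVP and stay the same at both levels; a reaction energy is the difference between the separate, relaxed molecules of the two sides; electronic energies in the gas phase are used throughout.

This step's reaction energy is 13.4 kcal/mol at B3LYP/def2-SVP and 17.5 kcal/mol at B3LYP-D3(BJ)/def2-SVP: the reaction energy shifts by +4.1 kcal/mol.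

In this class, with 220 steps counted, the shift has a median of +4.8 kcal/mol, eight of ten from +3.9 kcal/mol to +6.5 kcal/mol; among those counted, this step lies inside that span.

Given a further step of the class, its reaction energy at B3LYP/def2-SVP plus 4.8 kcal/mol stands for the one at B3LYP-D3(BJ)/def2-SVP, with a margin of 1.7 kcal/mol (how far the span above reaches from its median); the margin is on the shift between the two levels alone, not on how accurate either level is.

This step by the rule: 13.4 kcal/mol plus 4.8 kcal/mol comes to 18.2 kcal/mol; the calculation at B3LYP-D3(BJ)/def2-SVP has 17.5 kcal/mol, 0.7 kcal/mol away, inside the margin.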